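A: On the left of `COC[C:6]1=[CH:1][C:8](=O)[C@@H:2]1C#N>>COC/[C:6]([CH:1]=[C:8]=O)=[CH:2]\C#N`, C2 carries the cyano group and one hydrogen, and it sits in the ring next to C8, the carbonyl carbon.

B: And the other two ring atoms?

A: C6 bears the methoxymethyl group and is double-bonded to C1, which carries one hydrogen. C6 is also joined to C2, and C1 to C8. The ring of the reactant has four members.

B: Which bonds have to change to reach the right-hand side?

A: C8-C2 breaks. C8-C1 rises to a double bond, C6-C2 rises to a double bond, and C1-C6 drops to a single bond. As drawn, from left to right, this step is an electrocyclic ring opening of a cyclobutenone to a vinylketene.

B: What would one expect from these structures alone?

A: The forecaster reasoned that the developing p orbital on C2 would gain from conjugation with the cyano group. That should lower the barrier against the unsubstituted ring.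

B: And the place of the transition state, and the shape of the path?

A: The forecaster argued that bond stretching, pi shift and flattening at C2 would couple into a single motion. It assumed a near-thermoneutral energy balance. The transition state should then sit midway along the path, and the path should show one smooth stage with no intermediate.

B: Then to the calculation. On what footing does it stand?

A: The level is B3LYP-D3(BJ)/def2-SVP in the gas phase and the energies are given in electronic energy, unless something else is named; a barrier is counted from the minimum at the reactant end of the path. By bond order is meant the Wiberg bond order in the IAO basis.

B: Take C8-C2. Where does that bond stand on the climb?

A: 50% into the stretch of the path in which the bonds change, the electronic energy at B3LYP-D3(BJ)/def2-SVP in the gas phase stands at 15.9 kcal/mol above the minimum at the reactant end of the path; C8-C2 is 2.04 Å long (bond order 0.50).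

B: Where does the transition state lie?

A: The transition state lies at 60% of the stretch of the path in which the bonds change. The blind forecast that the transition state would be central holds: judged by how far the bond changes have come, the transition state is central.

B: How high is it?

A: The calculation gives a barrier in electronic energy above the minimum at the reactant end of the path at B3LYP-D3(BJ)/def2-SVP in the gas phase that comes to 16.7 kcal/mol. Beside it stands a barrier in electronic energy above the minimum at the reactant end of the path at ωB97M-V/def2-TZVP//B3LYP-D3(BJ)/def2-SVP in the gas phase that comes to 20.8 kcal/mol. On the height, the blind forecast of 26.0 kcal/mol for the barrier in electronic energy above the minimum at the reactant end of the path at B3LYP-D3(BJ)/def2-SVP in the gas phase lies 9.3 kcal/mol over the calculated value.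

B: What shape has the path?

A: The blind forecast that the path would run in one stage holds: the path has a single stage.

B: And C8-C2 on the far side of the saddle point?

A: 97% into the stretch of the path in which the bonds change, the electronic energy at B3LYP-D3(BJ)/def2-SVP in the gas phase stands at 6.9 kcal/mol above the minimum at the reactant end of the path; C8-C2 is 2.47 Å long (bond order 0.10). The point at 97% of that stretch is not the path's end: its energy stands 15.9 kcal/mol above the minimum at the product end of the path. The whole step comes with a -9.0 kcal/mol reaction energy in electronic energy between the minima at the two ends of the path at B3LYP-D3(BJ)/def2-SVP in the gas phase. At this level, the step runs further downhill than the near-thermoneutral balance that the forecaster assumed.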